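Question: for the fragmentation `C[N:1](O)[CH2:2][N:8](C)[CH2:7]C>>C[N:8]=[CH2:2].C[N:1](O)[CH2:7]C`, how high is the barrier, how long are the breaking bonds at the saddle point, and where does the saddle point lie between the two sides?

The forecaster thought at once of an alkyl group that has to change nitrogens inside a small ring. The drawn structures say this much. In the reactant `C[N:1](O)[CH2:2][N:8](C)[CH2:7]C`, the methylene carbon C2 is bonded to both nitrogens, N1 bears the hydroxyl group, and N8 bears the ethyl group through C7. In the products `C[N:8]=[CH2:2]` and `C[N:1](O)[CH2:7]C`, the ethyl group stands on N1. Between the two pictures C7-N1 forms, C7-N8 breaks, C2-N1 breaks, and C2-N8 rises to a double bond. The reacting atoms N1, C2, N8 and C7 form a ring of four atoms at the transition state.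

The forecaster reasoned that a saturated carbon in so small a ring could not reach the collinear arrangement that a substitution at carbon prefers. It reasoned that such closed-shell alkyl transfers would be very costly where nothing stabilises separated charge. The forecaster pictured the lone pair on N8 pushing N1 out to give an ion pair, and it thought that the anionic N1 would then take C7 from the iminium nitrogen. C2-N1 should therefore be largely broken at the transition state. C7-N8 was expected to be substantially stretched but partly intact. With one bond close to gone and the other stretched, the forecaster judged the transition state late. For the barrier it expected the range typical of four-centre alkyl shifts, and it thought that the ion-pair character would bring the value down a little.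

The energies are electronic energies at B3LYP-D3/TZVP in the gas phase, each side as the set optimised it, each molecule on its own: the energies and the saddle point come from the RGD1 data set, which assigned the saddle point to this reaction with a trained classifier and reports no path followed from it at a DFT level. Ours are the bond orders (Wiberg, IAO basis) and the IAO charges, at B3LYP-D3(BJ)/def2-SVP on the set's geometries.

The answer begins with the geometry of the four-atom ring. The optimised saddle point has C7-N8 measuring 2.41 Å at the transition state. On this bond, the forecast of 2.10 Å for C7-N8 came out 0.31 Å too short. The other breaking bond appears as C2-N1 measuring 1.52 Å. The forecast of 2.55 Å for C2-N1 came out 1.03 Å too long. The forming bond completes the ring, with C7-N1 measuring 2.17 Å.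

The bond orders say how far each bond has changed: C7-N8 has made 60% of its change in bond order, and C7-N1 has made 37% of its change in bond order. For the bond between the methylene carbon and the hydroxylamine nitrogen, C2-N1 has made 11% of its change in bond order. Over all of them, the three forming and breaking bonds have made 36% of their change in bond order on average. As to the position of the saddle point, the blind forecast that the transition state would be late does not hold: the saddle point is early.

The energies come next. The calculation finds a 13.8 kcal/mol reaction energy. The way back has a 72.3 kcal/mol reverse barrier above the separate products. In the forward direction the step has an 86.1 kcal/mol barrier above the reactant. Against that height, the blind forecast of 80.0 kcal/mol for the barrier came out 6.1 kcal/mol too low.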